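Notes to self on this step. Start with what sits where: `c1ccc(O[C:3]([CH:4]=[C:10]=[O:7])=[O:5])cc1.COC[CH:1]=[O:9]>>COC[C@@H:1]1[O:5][C:3](Oc2ccccc2)=[CH:4][C:10](=[O:7])[O:9]1`. On the left stands `[O:7]=[C:10]=[CH:4][C:3](=[O:5])Oc1ccccc1`. Its C10 is the central carbon of the ketene, double-bonded to both C4 and O7. C4 carries one hydrogen and links to C3, and C3 is the carbonyl carbon of a phenyl ester: O5 is its carbonyl oxygen, and a phenoxy group sits on it as well. The other partner is `COC[CH:1]=[O:9]`, an aldehyde. C1 is its carbonyl carbon, with one hydrogen and a methoxymethyl group on it, and O9 is its carbonyl oxygen.

Now read along the chain O5, C3, C4, C10: double bond, single bond, double bond. The ends of that chain are O5 and C10, and the aldehyde offers C1 and O9. In `COC[C@H:1]1[O:9][C:10](=[O:7])[CH:4]=[C:3](Oc2ccccc2)[O:5]1` O5 is bonded to C1 and O9 is bonded to C10, so two bonds form, and four atoms from one partner and two from the other close a ring. The ring as drawn has six atoms: four carbons and two oxygens. In the product C3 and C4 are joined by a double bond, and C3 holds O5 and the phenoxy oxygen by single bonds. C10 as drawn has a double bond to O7 and a single bond to O9, an ester unit inside the ring. C1 ends up with O5, O9, its hydrogen and the methoxymethyl group, four different groups, and the product is drawn with one configuration at that carbon.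

No structure was relaxed in a solvent: each number there rests on single points at the gas-phase geometries and is set against the gas phase; energies are electronic, at B3LYP-D3(BJ)/def2-SVP, the barrier counted from the complex of the two partners; 0.5 kcal/mol or less counts as about the same. The calculation puts this step at a barrier of 7.3 kcal/mol in the gas phase. The phenoxy group stands on C3 in both drawn end structures. In acetonitrile the conductor-like model raises the barrier by 0.6 kcal/mol and SMD lowers it by 0.3 kcal/mol: the second counts as about the same as in the gas phase. The methoxymethyl group stands on C1 in both of them as well. In toluene the conductor-like model raises the barrier by 0.3 kcal/mol and SMD lowers it by 0.4 kcal/mol: both count as about the same as in the gas phase. In the conductor-like model the barrier comes out about the same in acetonitrile and in toluene: 0.3 kcal/mol apart. The charges are IAO charges. The labelled atoms are the aldehyde carbon C1 and its oxygen O9, the ester carbonyl carbon C3 and its oxygen O5, and the ketene atoms C4, C10 and O7; at them O5-C1 and C10-O9 form, C3-C4 rises to a double bond, and O5-C3, C4-C10 and C1-O9 each drop to a single bond. The labelled atoms bear about as much charge, whatever its sign, at the transition state as at the reactant end of the path. Of every 100 steps computed alike whose labelled atoms bear about as much charge, signs aside, at the transition state, acetonitrile in the conductor-like model lowers the barrier in 46, leaves it about the same in 36 and raises it in 18: this step is one of the 18 with the higher barrier; in SMD acetonitrile leaves this step's barrier about the same.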